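`[CH3:6][OH:7].N#Cc1ccc([C:9](C(F)F)=[O:8])cc1`

C9 bears the carbonyl oxygen O8, a difluoromethyl group and a benzene ring with a cyano group para to C9. C6 bears O7 and three hydrogens, H6 among them, and O7 bears H7. The reaction as drawn is `[CH3:6][OH:7].N#Cc1ccc([C:9](C(F)F)=[O:8])cc1>>[CH2:6]=[O:7].N#Cc1ccc([C@@H:9](C(F)F)[OH:8])cc1`. As drawn, from left to right, this step is an uncatalysed transfer of two hydrogens from an alcohol to a carbonyl group. H6-C9 and H7-O8 form; H6-C6 and O7-H7 break. C6-O7 rises to a double bond, and C9-O8 drops to a single bond.

The forecaster reasoned that the hydrogens on C6 were poorly activated, which would make the step costly. The forecaster argued that the difluoromethyl and cyano groups would pull electron density from C9, and that this pull should bring the barrier down from that of an unactivated ketone. It reasoned that moving H7 onto O8 would turn O7 toward an alkoxide and loosen H6-C6. O7-H7 should therefore change ahead of H6-C6. The forecaster judged the hydride motion the demanding part, so the transition state should sit about midway between the two ends. Both transfers should pass through a single saddle with no intermediate, so the path would run in one stage.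

Now for what the calculation holds. Here the level is B3LYP-D3(BJ)/def2-SVP in the gas phase, energies are told in electronic energy and a barrier is measured from the complex of the two partners, save where something else is named. The bond orders are of Wiberg's kind, in the IAO basis.

How far apart are H6 and C9 partway up, and how firmly does H7 still sit on O7? 27% into the stretch of the path in which the bonds change, the electronic energy at B3LYP-D3(BJ)/def2-SVP in the gas phase stands at 19.0 kcal/mol above the complex of the two partners; H6-C9 is 1.71 Å long (bond order 0.11), H7-O8 is 1.48 Å long (0.16), H6-C6 is 1.12 Å long (0.83), O7-H7 is 0.98 Å long (0.71).

Where does the transition state lie? 49% of the stretch of the path in which the bonds change lies before the transition state.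

And how high is it? The climb comes out as a 36.4 kcal/mol barrier at ωB97M-V/def2-TZVP//B3LYP-D3(BJ)/def2-SVP in the gas phase, in electronic energy, above the complex of the two partners. Beside it stands a 32.0 kcal/mol barrier at B3LYP-D3(BJ)/def2-SVP in the gas phase, in electronic energy, above the complex of the two partners. The blind forecast of 38.0 kcal/mol for the barrier in electronic energy above the complex of the two partners at B3LYP-D3(BJ)/def2-SVP in the gas phase proved 6.0 kcal/mol too high.

How far have the four bonds moved at that saddle? The blind forecast that the transition state would be central holds: at the transition state the four forming and breaking bonds stand, on average, at 52% of their change in bond order; under 40% counts as early and over 60% as late, so it is central; the per cent of the stretch measures something else, the place on the way. At the transition state, H6-C9, H7-O8, H6-C6 and O7-H7 are about equally far along.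

Do H7-O8 and H6-C9 move as a pair? Along the path H7-O8 and H6-C9 change together.

And what of O7-H7 and H6-C6? O7-H7 reaches half of its change at 48% of the stretch of the path in which the bonds change, and H6-C6 reaches half of its change at 48% of that stretch. The blind forecast that O7-H7 would change before H6-C6 along the path stays open: the calculation does not settle it.

How many stages does the path have? The forecast that the path would run in one stage holds: along the path the bonds change in one stage.

What is left of H6-C6 and O7-H7 further on? 94% into the stretch of the path in which the bonds change, the electronic energy at B3LYP-D3(BJ)/def2-SVP in the gas phase stands at 17.8 kcal/mol above the complex of the two partners; H6-C9 is 1.11 Å long (bond order 0.83), H7-O8 is 0.98 Å long (0.77), H6-C6 is 1.78 Å long (0.08), O7-H7 is 1.68 Å long (0.10). The path goes on beyond the point at 94% of that stretch: the energy there is still 14.6 kcal/mol above the minimum at the product end of the path. The calculation gives a reaction energy of 3.2 kcal/mol at B3LYP-D3(BJ)/def2-SVP in the gas phase, in electronic energy, between the minima at the two ends of the path.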